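Look at the drawing with me: `[C@@H]1([C@@H](OC(=O)[C@](C)(CC)O)[C@H]2[C@@H]([C@@H]([C@@]1(C=C)C)OC(C2=C)=O)OC(C)=O)[C:7](=[CH2:1])C=O.C[CH:5]C>>[C@@H]12C(=C)C(=O)O[C@H]([C@@](C)([C@H]([C@H]2OC([C@](CC)(O)C)=O)[C:7](C=O)[CH2:1][CH:5](C)C)C=C)[C@H]1OC(=O)C`. What sits on the reacting atoms? C1 is a methylene carbon, double-bonded to C7. C7 carries an aldehyde group and a ring carbon of the substrate. C5 is the radical centre of the isopropyl radical, with two methyl groups and one hydrogen on it. Which bonds change? C1-C5 forms, and C7-C1 becomes single. In the product the unpaired electron stands on C7. The drawing shows an attack of a carbon radical at the methylene carbon of an alkene that bears a carbonyl group.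

What would you make of this from the structures alone? The forecaster reasoned that the radical and the unsaturated aldehyde were well matched in polarity. It reasoned that the aldehyde group would stabilise the new radical on C7. The step should then be clearly exothermic, with an early transition state. The forecaster expected a long forming bond at that transition state. The forecaster also expected restricted rotation of the isopropyl radical to add to the free energy of the barrier.

Now the transition state. How far apart are C1 and C5? The calculation gives a C1-C5 length of 2.39 Å in the transition state. The guess of 2.35 Å for C1-C5 is 0.04 Å shorter than the calculated value. In the product, the optimised structure has C1-C5 measuring 1.55 Å in the path's last minimum. And the alkene bond? The calculated structures give C7-C1 of length 1.34 Å at the path's start, a C7-C1 distance of 1.36 Å in the transition structure and a C7-C1 distance of 1.50 Å at the path's end.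

How large is the barrier? Barriers count from the complex of the two partners, as gas-phase free energy (low modes treated after Grimme, at 298 K and 1 atm). Geometries and energies were computed with the neural network potential OrbMol v2. For this step you get a barrier that comes to 3.0 kcal/mol. The blind guess of 6.0 kcal/mol for the barrier lies 3.0 kcal/mol over the calculated value. And where does the step finish? The computed answer is a reaction energy that comes to -25.5 kcal/mol between the minima at either end. One arrangement and conformer of the partners was followed, and a lower one may exist. The potential stands in for ωB97M-V/def2-TZVPD.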